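Question: how high is the barrier when `C=CC[N+:4](=[CH2:3])[O-:9]` adds to `[CH2:5]=[CH:6][Se]C`, and what does that figure depend on?

Read the drawn structures. C3 is a methylene carbon doubly bonded to N4, which bears an allyl group and the negatively charged O9. In the other molecule C6 carries a methylseleno group and C5 is a methylene end. C3-C6 forms and O9-C5 forms, so a ring closes, giving `C=CC[N:4]1[CH2:3][C@H:6]([Se]C)[CH2:5][O:9]1`. C3-N4 drops to a single bond, and C6-C5 drops to a single bond.

The forecaster reasoned that the unsubstituted C3 should make the three-atom unit reactive. It reasoned that the selenium lone pairs would make the alkene the electron-rich partner, so that the better orbital pairing would join C3 to C5. The pairing asked about was therefore expected to cost something beyond a plain addition of this type. The forecaster argued that two sigma bonds replacing two pi bonds should release much energy.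

A convention comes before any energy: unless something else is named, an energy here is an electronic energy at ωB97M-V/def2-TZVP on geometries from B3LYP-D3(BJ)/def2-SVP in the gas phase, and a barrier is counted from the separated molecules. The transition state computed for this step is the exo one. For the saddle point, where the reacting atoms form a ring of five atoms, the calculation finds a barrier in electronic energy above the separated molecules at ωB97M-V/def2-TZVP//B3LYP-D3(BJ)/def2-SVP in the gas phase that comes to 15.2 kcal/mol. The blind forecast of 16.0 kcal/mol for the barrier in electronic energy above the separated molecules at ωB97M-V/def2-TZVP//B3LYP-D3(BJ)/def2-SVP in the gas phase lies 0.8 kcal/mol over the calculated value and counts as a hit. For the energy of the whole step: the blind forecast of -28.0 kcal/mol for the reaction energy in electronic energy between the separate, relaxed molecules of the two sides at ωB97M-V/def2-TZVP//B3LYP-D3(BJ)/def2-SVP in the gas phase lies 4.7 kcal/mol over the calculated value.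

Now the kind of energy. With vibrations at rest included there is a barrier in electronic energy with zero-point energy above the separated molecules at ωB97M-V/def2-TZVP//B3LYP-D3(BJ)/def2-SVP in the gas phase that comes to 16.8 kcal/mol. The thermal step leads to a barrier in enthalpy above the separated molecules at ωB97M-V/def2-TZVP//B3LYP-D3(BJ)/def2-SVP in the gas phase that comes to 16.2 kcal/mol. Next comes a barrier in free energy (harmonic, 1 atm) above the separated molecules at ωB97M-V/def2-TZVP//B3LYP-D3(BJ)/def2-SVP in the gas phase that comes to 29.3 kcal/mol. A different handling of the soft vibrations yields a barrier in free energy (low modes after Grimme, 1 atm) above the separated molecules at ωB97M-V/def2-TZVP//B3LYP-D3(BJ)/def2-SVP in the gas phase that comes to 30.3 kcal/mol. The standard state of a free energy for dissolved species is a fixed molar concentration of each species, in place of a fixed gas pressure. On that state the computed value is a barrier in free energy (low modes after Grimme, 1 M) above the separated molecules at ωB97M-V/def2-TZVP//B3LYP-D3(BJ)/def2-SVP in the gas phase that comes to 28.4 kcal/mol.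

Finally the starting point of the count. The two molecules can form a complex, and from it the same saddle point has a barrier in electronic energy above the complex of the two partners at ωB97M-V/def2-TZVP//B3LYP-D3(BJ)/def2-SVP in the gas phase that comes to 21.8 kcal/mol.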